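`C[C:9]1=[C:7](c2ccc(C#N)cc2)[CH2:10][CH:4]=[CH:1][CH2:8]1>>C[c:9]1[c:7](-c2ccc(C#N)cc2)[cH:10][cH:4][cH:1][cH:8]1.[H][H]`

`CC(C)C[C:7]1=[C:9](C)[CH2:8][CH:1]=[CH:4][CH2:10]1>>CC(C)C[c:7]1[c:9](C)[cH:8][cH:1][cH:4][cH:10]1.[H][H]`

Read from left to right, both reactions drawn here are of one class: each is a loss of dihydrogen from a cyclohexa-1,4-diene to an arene.

One group separates the two starting materials: C7 carries a 4-cyanophenyl group in the 4-cyanophenyl member and an isobutyl group in the isobutyl member. The 4-cyanophenyl group is a benzene ring joined to C7 through one ring carbon, with the cyano group at the opposite end of that ring. The isobutyl group is joined to C7 through a methylene carbon, and the branch point is the next carbon along. The rest of the molecule is the same in both members. C9 holds a methyl group and is double-bonded to C7, C1 and C4 form the second double bond, and C10 and C8 are the two ring methylene carbons, opposite each other in the six-membered ring.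

In both members, H10-H8 forms, while H10-C10 and C8-H8 break. Around the ring, C10-C7, C10-C4, C9-C8 and C8-C1 gain double-bond character, and C7-C9 and C1-C4, drawn double in the starting material, become bonds of the arene ring. The changed group sits on C7, which has no hydrogen to give up and stands next to C10, the carbon that gives up H10. The products are dihydrogen and a benzene ring with the methyl group on C9 and the changed group on the neighbouring C7: a biaryl from the 4-cyanophenyl member, an isobutyl-substituted methylbenzene from the isobutyl member.

Two barriers that lie 1.0 kcal/mol or less apart count as too close to call; both kinds of energy are computed on one set of geometries, optimised at B3LYP-D3(BJ)/def2-SVP, with the harmonic frequencies from there; either member's barrier starts from the reactant at its lowest located minimum; the numbers compared are barriers at B3LYP-D3(BJ)/def2-SVP in the gas phase; a free energy here means 298.15 K and an ideal gas at 1 atm for every molecule.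

The 4-cyanophenyl member's barrier stands at 45.6 kcal/mol and the isobutyl member's at 45.3 kcal/mol in electronic energy: 0.3 kcal/mol apart, and so too close to call.

The barriers in free energy are 42.1 kcal/mol for the 4-cyanophenyl member and 40.8 kcal/mol for the isobutyl member; the isobutyl member's is the lower by 1.3 kcal/mol.

The change from electronic energy to free energy moves the 4-cyanophenyl member's barrier by -3.5 kcal/mol and the isobutyl member's by -4.5 kcal/mol: the gap (the isobutyl member's barrier less the 4-cyanophenyl member's) goes from -0.3 kcal/mol to -1.3 kcal/mol and so moves by 1.0 kcal/mol.

Over 107 counted pairs, made of 71 reactions of this class, a barrier's move has a median size of 4.0 kcal/mol, a gap's move one of 0.2 kcal/mol, and eight of ten gaps move by no more than 0.7 kcal/mol; among the 45 pairs with a called gap in electronic energy the order is the same in free energy for 43, the other way round for none and too close to call for 2; this pair is among those counted.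

Should a further pair of this class come up, the gap in free energy is estimated as the gap in electronic energy, plus or minus 0.7 kcal/mol in eight cases of ten; a barrier by itself moves by 4.0 kcal/mol in the median, at least twice as far as a gap (0.2 kcal/mol); what is counted is what the change of the kind of energy does to a pair's gap, not the error of the harmonic treatment.

For this pair the gap's move is 1.0 kcal/mol: beyond the 0.7 kcal/mol that covers eight cases of ten; in electronic energy the two are too close to call; in free energy the isobutyl member has the lower barrier.

How often such an estimate holds was counted on some computed cases of the class; for further cases it may hold less often.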